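I start with the drawing: `c1(C)nc(OC)ccc1-c1c2nc(n([C@H](C)C3CC3)c2[n:1]cc1)CC.c1([CH2:2][Br:8])ccc(cc1)F>>[n+:1]1(c2n(c(nc2c(-c2ccc(OC)nc2C)cc1)CC)[C@@H](C1CC1)C)[CH2:2]c1ccc(F)cc1.[Br-:8]`. N1 is a ring nitrogen with no substituent. One of its ring neighbours carries only hydrogen. The other is a ring-fusion carbon. That carbon is bonded to the imidazole nitrogen carrying the cyclopropylethyl group. C2 is a methylene carbon. It carries Br8 and a fluorophenyl ring, with the fluorine para to C2. Both reactants are neutral as drawn. The products are a cation and a bromide ion.

I count one bond that forms and one that breaks. N1-C2 forms. C2-Br8 breaks. The step is a displacement of halide from an alkyl halide by a pyridine-type nitrogen.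

What should one expect from these structures? The forecaster reasoned that two neutral partners giving a cation and an anion should make the transition state clearly uphill. It expected a product-like structure with C2-Br8 strongly stretched. The forecaster thought the fused imidazole ring should make N1 a better nucleophile than plain pyridine. It expected the branched group near N1 to hinder approach and to keep N1-C2 somewhat long. The forecaster reasoned that the benzene ring should stabilise C2 and give two fairly long partial bonds. It also expected the large heterocycle to spread the positive charge. The forecaster guessed one figure for the barrier and one for each partial bond.

Now I go to the saddle point. I want the two partial bonds. The computed structure shows N1-C2 measuring 2.00 Å and C2-Br8 at 2.61 Å in the transition structure. The guess of 2.08 Å for N1-C2 was 0.08 Å too long. As for the breaking bond, the forecast of 2.52 Å for C2-Br8 ended up 0.09 Å too short.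

I want reference lengths for those two bonds. Beside them I set a C2-Br8 distance of 1.97 Å at the reactant end of the path and an N1-C2 distance of 1.49 Å at the product end.

Next comes the line of attack at C2. The computation finds an angle N1-C2-Br8 of 156° in the transition state.

Now I turn to bond orders. GFN2-xTB yielded charges and Wiberg bond orders. For the two changing bonds I read N1-C2 with a bond order of 0.35 at the saddle and C2-Br8 with a bond order of 0.43.

Which partner gives electrons? The substrate has given up charge at the saddle point, and the fluorobenzyl bromide has taken up charge at the saddle point.

One question remains: how high is the climb? OrbMol v2 (a neural network potential) provided coordinates and energies. The measure is gas-phase free energy (Grimme's treatment of low modes, 1 atm and 298 K), from the complex of the two partners, except where stated. The calculation puts this step at a barrier of 31.6 kcal/mol. The blind guess of 23.0 kcal/mol for the barrier proved 8.6 kcal/mol too low. The barrier is that of one starting conformer. The potential imitates ωB97M-V in def2-TZVPD.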